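What the forecaster could see: the structures, the bonds that change, the level and the medium. What it could not see: any number from the calculation. No energy, length, charge or bond order was in view.

The step as drawn: `c1cc([C:4]2=[CH:3][C@H:6]([SiH3:5])[CH:1]=[CH:9]2)co1>>c1cc([C:4]2=[CH:9][C@@H:1]([SiH3:5])[CH:6]=[CH:3]2)co1`. The step drawn here, read from left to right, is a [1,5]-sigmatropic shift of a silyl group around a cyclopentadiene ring.

Reading the drawing, the central ring has five carbons and carries a furan ring as its one substituent. The furan ring hangs on C4. The silyl group sits on C6, and C6 is bonded to C3 and C1. On the left the double bonds are C4-C3 and C1-C9; on the right they are C9-C4 and C6-C3. Si5-C6 breaks and Si5-C1 forms. C6-C3 and C9-C4 rise to double bonds, while C1-C9 and C4-C3 drop to single bonds. So the silyl group ends up on C1, and C6 becomes an alkene carbon. The furan ring stays on C4 on both sides.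

The forecaster pictured silicon bridging C1 and C6 at the saddle point. It reasoned that silicon should reach that bridge cheaply because its bonding orbitals are diffuse and it tolerates a three-centre arrangement. It argued that the five-membered ring would hold C1 and C6 close and that the carbon framework would keep most of its delocalisation. The forecaster judged that the furan ring on C4 would perturb the barrier only slightly and that the two ends of the path would lie close in energy. The forecaster concluded that the transition state should sit midway between reactant and product. The two silicon-carbon bonds should be stretched to nearly equal lengths at that point.

First the saddle point itself, which has a single imaginary frequency of 374i cm-1. On the C6 side the path goes from Si5-C6 at 1.92 Å at the reactant end of the path to Si5-C6 at 2.16 Å at the transition state. On this length, the forecast of 2.15 Å for Si5-C6 is 0.01 Å shorter than the calculated value and counts as a hit. At the C1 end the structure has Si5-C1 at 2.16 Å, and the path goes on to Si5-C1 at 1.92 Å at the product end of the path. The blind forecast of 2.17 Å for Si5-C1 at the transition state is 0.01 Å longer than the calculated value and counts as a hit. Setting the two side by side, Si5-C1 at the transition state, 2.16 Å, and Si5-C6, 2.16 Å, are about the same.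

Bond orders next. The charges are IAO charges and the bond orders are of Wiberg's kind, in the IAO basis, at B3LYP-D3(BJ)/def2-SVP. The two silicon bonds stand at a bond order of 0.43 for Si5-C1 at the transition state and a bond order of 0.43 for Si5-C6. The ring bonds at C6 and C1 show a bond order of 1.35 for C6-C3 and a bond order of 1.35 for C1-C9. Those at C4 show a bond order of 1.39 for C9-C4 and a bond order of 1.39 for C4-C3. How far have the bonds come? Si5-C1 has covered 51% of the way to its product bond order, and Si5-C6 has covered 50% of the way to its product bond order. The two forming and breaking bonds have made 50% of their change in bond order on average. Of the stretching of the two forming and breaking bonds in the imaginary mode, Si5-C1 makes up 50%, and of the stretching of the two forming and breaking bonds in the imaginary mode, Si5-C6 makes up 50%. On the position of the saddle point, the blind forecast that the transition state would be central holds: the saddle point is central. Along the path the bonds change in one stage.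

On charge, the calculation has Si5 with a charge of 0.65 e at the reactant end of the path and then Si5 with a charge of 0.68 e at the transition state. The old attachment point has C6 with a charge of -0.35 e at the reactant end of the path and then C6 with a charge of -0.24 e at the transition state. The new one has C1 with a charge of -0.15 e at the reactant end of the path and then C1 with a charge of -0.24 e at the transition state.

Now the energy. For what comes now, what follows is electronic energy at ωB97M-V/def2-TZVP on geometries from B3LYP-D3(BJ)/def2-SVP in the gas phase wherever nothing else is named, with each barrier counted from the minimum at the reactant end of the path. Between the ends of the path lies a reaction energy of 0.9 kcal/mol in electronic energy between the minima at the two ends of the path at ωB97M-V/def2-TZVP//B3LYP-D3(BJ)/def2-SVP in the gas phase. Keeping the structures of the saddle point and of the minima on both sides as B3LYP-D3(BJ)/def2-SVP gave them, the barrier in electronic energy above the minimum at the reactant end of the path in the gas phase is 15.0 kcal/mol at B3LYP-D3(BJ)/def2-SVP, 12.5 kcal/mol at M06-2X/def2-TZVP, 12.1 kcal/mol at PBE0-D3(BJ)/def2-TZVP, 15.3 kcal/mol at ωB97X-D/6-311+G(d,p) and 13.6 kcal/mol at ωB97M-V/def2-TZVP. The blind forecast of 14.0 kcal/mol for the barrier in electronic energy above the minimum at the reactant end of the path at ωB97M-V/def2-TZVP//B3LYP-D3(BJ)/def2-SVP in the gas phase lies 0.4 kcal/mol over the calculated value and counts as a hit.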